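How high is the barrier for this step? We start from the drawing on the board: `[Pd+:2]<-1(<-[P:4](C)(C)C)(<-[P:5](C)(C)C)(<-[CH:1](C(OC)=O)=[CH2:3]1)[c:6]1ccc2NC(=O)/C(c2c1)=C/c1ccncc1>>[Pd+:2]1(<-[P:4](C)(C)C)(<-[c:6]2(ccc3NC(/C(=C/c4ccncc4)c3c2)=O)[CH2:3][C@H:1]1C(=O)OC)<-[P:5](C)(C)C`. The change drawn is an insertion of an alkene into a bond between cationic palladium and an aryl carbon. The aryl carbon C6 sits in the six-membered ring of an oxindole, whose five-membered lactam ring carries a pyridylmethylidene group, and the alkene C1-C3 holds a methyl ester on C1 and has C3 as its bare methylene end. Structures and energies stem from OrbMol v2, a neural network potential. In the starting complex Pd2 holds two trimethylphosphine ligands. The whole is a cation with one charge, taken without a counterion. The alkene starts in the plane of the other ligands, so no turn from an upright form is in the barrier. At the start C6 stands across Pd2 from P5, at the end C1 from P4; rearranged forms were not examined. As drawn, C6-C3 forms, Pd2-C3 breaks, C1-C3 drops from a double to a single bond, Pd2-C1 becomes a full single bond and Pd2-C6 loosens. In the end drawing C1 carries Pd2 and the ester, and C3 now links C1 to the oxindole through C6. At the end C6 still fills a site on Pd2, and the drawing gives this looser hold as an arrow.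

The forecaster was given the structures, the type of step, the method and a remark on the start, and no number. The forecaster reasoned that the aryl group would pass to the unsubstituted carbon C3 and leave the metal on C1, next to the ester, the favoured direction for an acrylate, with the electron-poor terminus accepting the aryl group and the carbonyl supporting the metal-carbon bond. It expected the positive charge and the acceptor ester to lower the barrier. Against this it weighed the two good donors, which make the metal less electrophilic and the alkene complex fairly stable, and the tilt the aryl ring must make as it migrates. It judged that the amide side of the oxindole helped migration a little and that the pyridyl vinyl group was too remote to matter, and it settled on a moderate barrier. It reasoned that the product traded an alkene bond and a metal-aryl bond for a carbon-carbon sigma bond and a metal-alkyl bond, with the ipso carbon partly refilling the vacant site, and it expected a clearly downhill step. It pictured the saddle point as a typical four-centre migration and expected only a slight stretch at the metal, as the aryl group stayed attached through its ipso carbon while migrating.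

Now we read the calculation, and we take the distances first. C6-C3 moves from 2.64 Å through 2.09 Å at the top to 1.52 Å. Pd2-C6 is 2.07 Å at the outset and 2.15 Å at the top. Pd2-C3 stands at 2.37 Å at the top, against 2.40 Å at the outset and 2.74 Å at the finish. C1-C3 stands at 1.41 Å at the top, against 1.35 Å at the outset and 1.52 Å at the finish. Pd2-C1 is 2.15 Å at the top and 2.07 Å at the finish. Pd2-P5 goes from 2.42 Å at the outset to 2.33 Å at the top and to 2.26 Å at the finish. At the outset Pd2-P4 is 2.29 Å, at the top 2.33 Å, at the finish 2.41 Å. OrbMol v2 aims to copy ωB97M-V/def2-TZVPD, and a small network taught at this level on like steps corrected its electronic energies. We turn now to the energies on the board. Barriers count from the first minimum, in gas-phase electronic energy, save where noted. We find a 4.6 kcal/mol barrier in electronic energy. A single initial conformer stands behind the barrier. Beside it we write a free energy barrier of 4.5 kcal/mol at 298 K and one atmosphere (low modes after Grimme). The thermal terms were taken from the potential without the correction. The end lies 23.4 kcal/mol below the start in electronic energy. In free energy at 298 K, end minus start is -22.3 kcal/mol. Only this one step of the cycle was calculated. We finish by holding the forecast up against these entries, line by line. The forecast of 14.0 kcal/mol for the barrier in electronic energy proved 9.4 kcal/mol too high. For the end minus the start in electronic energy the forecast came to -14.0 kcal/mol, 9.4 kcal/mol too high. The forecast of 2.05 Å for C6-C3 at the transition state lay 0.04 Å too short. The forecast of 2.13 Å for Pd2-C6 in the transition structure proved 0.02 Å too short.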